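Student: How high is the barrier of this cycloaddition, and how does the number depend on the level that is asked?

Tutor: Start with the two molecules as drawn. The first, `C[C:7]#[N+:6][O-:3]`, is a chain of three reacting atoms: C7 carries a methyl group and a triple bond to N6, N6 has a formal positive charge, and O3 at the end has a formal negative charge. The second, `O=C1C=CC(=O)N1C[CH:5]=[CH2:9]`, holds two carbon-carbon double bonds. One lies inside the five-membered imide ring, between the two carbonyl groups. The other is the allyl group on the ring nitrogen, where C5 is joined to the methylene linker and C9 is an open methylene end. It is the allyl double bond that reacts here.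

In the product `C[C:7]1=[N:6][O:3][CH2:9][C@H:5]1CN1C(=O)C=CC1=O`, C7-C5 forms and O3-C9 forms. C7-N6 drops to a double bond, and C5-C9 drops to a single bond. C5 becomes a stereocentre that still carries the linker to the imide. At the saddle point the reacting atoms form a ring of five atoms.

All structures, the saddle point and the minima on both sides, were optimised at B3LYP-D3(BJ)/def2-SVP. What does that level give for the barrier, and what do other levels give on those same structures? One convention before any number: energies are given in electronic energy at B3LYP-D3(BJ)/def2-SVP in the gas phase, unless something else is named, and a barrier is counted from the separated molecules.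

Now the barriers: with the saddle point and the minima on both sides kept as optimised at B3LYP-D3(BJ)/def2-SVP, the barrier in electronic energy above the separated molecules in the gas phase comes to 7.7 kcal/mol at B3LYP-D3(BJ)/def2-SVP, 15.2 kcal/mol at B3LYP/6-31G(d), 11.6 kcal/mol at M06-2X/6-31G(d) and 13.7 kcal/mol at ωB97X-D/6-311+G(d,p).

The reaction energies form a separate question. The geometry's own level yields a -45.9 kcal/mol reaction energy in electronic energy between the separate, relaxed molecules of the two sides at B3LYP-D3(BJ)/def2-SVP in the gas phase. Next stands a -41.6 kcal/mol reaction energy in electronic energy between the separate, relaxed molecules of the two sides at B3LYP/6-31G(d)//B3LYP-D3(BJ)/def2-SVP in the gas phase. After it comes a -55.6 kcal/mol reaction energy in electronic energy between the separate, relaxed molecules of the two sides at M06-2X/6-31G(d)//B3LYP-D3(BJ)/def2-SVP in the gas phase. The remaining level has a -48.5 kcal/mol reaction energy in electronic energy between the separate, relaxed molecules of the two sides at ωB97X-D/6-311+G(d,p)//B3LYP-D3(BJ)/def2-SVP in the gas phase.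

Last, the shifts of the barrier against the geometry's own level, in that order of levels. Going from B3LYP-D3(BJ)/def2-SVP to B3LYP/6-31G(d)//B3LYP-D3(BJ)/def2-SVP, in electronic energy in the gas phase, raises the barrier, counted from the separated molecules, by 7.5 kcal/mol. Going from B3LYP-D3(BJ)/def2-SVP to M06-2X/6-31G(d)//B3LYP-D3(BJ)/def2-SVP, in electronic energy in the gas phase, raises the barrier, counted from the separated molecules, by 3.9 kcal/mol. Going from B3LYP-D3(BJ)/def2-SVP to ωB97X-D/6-311+G(d,p)//B3LYP-D3(BJ)/def2-SVP, in electronic energy in the gas phase, raises the barrier, counted from the separated molecules, by 5.9 kcal/mol.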